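The bonds that have to break in `CC[C@H]1[C@H]([N+](=O)[O-])[C@H:4]2[C:1](=O)[O:7][C@@H:3]1[CH:8]=[CH:2]2>>O=[C:1]=[O:7].CC[C@H]1[C@H]([N+](=O)[O-])[CH:4]=[CH:2][CH:8]=[CH:3]1` are C4-C1 and C3-O7. As drawn, from left to right, this step is a retro-Diels-Alder loss of carbon dioxide from the bicyclic adduct of a 2-pyrone and an alkene. In the reactant, C4 and C3 are the two bridgeheads, and three bridges join them. One bridge is the ester link of C1 and O7, with the carbonyl group on C1. The second is the double bond between C2 and C8. The third is a pair of saturated carbons, one bearing the nitro group and the other the ethyl group. C4 bears one hydrogen and is bonded to C1, C2 and the nitro-bearing carbon. C3 bears one hydrogen and is bonded to O7, C8 and the ethyl-bearing carbon. The product side holds two molecules. One is carbon dioxide, built from C1, O7 and the carbonyl oxygen. The other is the six-membered ring `CC[C@@H]1[CH:3]=[CH:8][CH:2]=[CH:4][C@H]1[N+](=O)[O-]`, in which the nitro-bearing and ethyl-bearing carbons are neighbours. No bond joins two atoms that were unbonded in the reactant. C4-C2 and C8-C3 each rise to a double bond, O7-C1 rises to a double bond, and C2-C8 drops to a single bond. Each reaction energy is taken between the separate, relaxed molecules of the two sides; one set of geometries, optimised at B3LYP-D3(BJ)/def2-SVP, serves both levels; the energies are electronic, in the gas phase. At B3LYP-D3(BJ)/def2-SVP this step's reaction energy is -3.1 kcal/mol; at ωB97M-V/def2-TZVP it is -1.5 kcal/mol: the reaction energy shifts by +1.6 kcal/mol. For this class (384 counted steps), the median shift is +1.5 kcal/mol, with eight of ten between +0.7 kcal/mol and +2.7 kcal/mol; this step is among those counted and lies inside that span. As to a further step of the class, its reaction energy at B3LYP-D3(BJ)/def2-SVP plus 1.5 kcal/mol stands for the one at ωB97M-V/def2-TZVP, with a margin of 1.2 kcal/mol, that span's farthest reach from its median; such a margin covers the move from one level to the other and says nothing of the error left at the second. On this step: -3.1 kcal/mol plus 1.5 kcal/mol gives -1.6 kcal/mol, where ωB97M-V/def2-TZVP gives -1.5 kcal/mol, 0.1 kcal/mol away, inside the margin.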